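Two bonds have to be made and one broken in `CC(C)C(C)(C)[C:8]#[CH:3].C[S:4][OH:1]>>CC(C)C(C)(C)/[CH:8]=[CH:3]/[S@@:4](C)=[O:1]`: C8-H1 and C3-S4 form, and O1-H1 breaks. As drawn, from left to right, this step is a syn addition of a sulfenic acid to an alkyne over five centres, giving the vinyl sulfoxide. The five centres are C3, C8, S4, O1 and H1. The alkyne `[CH:3]#[C:8]C(C)(C)C(C)C` is terminal: C3 carries one hydrogen, and C8 carries a quaternary carbon, which holds two methyl groups and an isopropyl group. The sulfenic acid `C[S:4][OH:1]` has a methyl group on S4, a single bond from S4 to O1, and H1 on O1. Sulfur goes to the end carbon of the alkyne, C3, and the hydrogen from oxygen goes to the inner carbon, C8. In the product `CC(C)C(C)(C)/[CH:8]=[CH:3]/[S@@:4](C)=[O:1]`, C8-C3 is drawn as a double bond, where the alkyne has a triple bond. C8 now bears the former H1 and the quaternary carbon, and C3 bears its own hydrogen and S4. S4 has two neighbours in the sulfenic acid and three in the product: the methyl group, C3 and O1, which is now drawn doubly bonded to it and carries no hydrogen. The quaternary carbon on C8 and S4 on C3 stand trans across the new double bond, and S4 is a stereocentre as drawn. Measured from the separated molecules, the two barriers share one level, B3LYP-D3(BJ)/def2-SVP, which also gave geometries and harmonic frequencies; each gas counts as ideal, 1 atm, 298.15 K; in this class two molecules meet at the saddle point. To the electronic barrier are added the changes in zero-point energy and thermal enthalpy and the entropy term, which is minus the temperature times the change in entropy. This step shows 10.0 kcal/mol as electronic barrier and 20.3 kcal/mol in free energy, hence a correction of +10.3 kcal/mol. +12.4 kcal/mol is the entropy term by itself: where two molecules moved and turned freely, one unit does so at the saddle point, and the rest has become vibration. Among 338 steps of this class the correction runs from +9.4 kcal/mol to +12.2 kcal/mol in four cases of five, with +10.7 kcal/mol as its median; the step told here lies inside that range. The electronic barrier of a further step, raised by 10.7 kcal/mol, estimates the barrier in free energy; the margin, 1.5 kcal/mol, was enough for at least four in five counted steps. On this step the rule predicts 20.7 kcal/mol, the calculation finds 20.3 kcal/mol, 0.4 kcal/mol away, inside the margin.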